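Look at the reactant `[H]/[N:9]=[CH:7]/NC(=O)NC` and read off what sits around the reacting atoms. C7 is an imine carbon. It carries the hydrogen H7, it is doubly bonded to N9, and its third neighbour is a nitrogen of a methylurea unit, with the carbonyl group one atom further out. N9 bears one hydrogen of its own. In the product `CNC(=O)N[C-:7]=[NH2+:9]` the former H7 stands on N9, which now carries two hydrogens and a formal positive charge, and C7 is left with a formal negative charge. What has to happen? C7-H7 breaks and N9-H7 forms. C7, N9 and H7 make up a ring of three atoms at the transition state.

What would you expect from the structures alone? A forecaster who saw no number pictured H7 bridging two directly bonded atoms, and it reasoned that both bond changes would be coupled in a single passage over one saddle point. The forecaster argued that giving up the pi bonding between carbon and nitrogen should cost a great deal (a mistaken premise, since C7-N9 is still a double bond in the drawn product), and that the tight three-centre array should add a large cost of its own. The barrier was therefore expected to be very large. The forecaster thought that a step so costly should have a late transition state, with H7 expected to be nearer its new partner. It reasoned that the bond from carbon to hydrogen would stretch first, and that the new bond to nitrogen would become substantial only close to the saddle point.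

Now walk along the path. Two conventions come before anything else: by bond order is meant the Wiberg bond order in the IAO basis, and what follows is electronic energy at B3LYP-D3(BJ)/def2-SVP in the gas phase wherever nothing else is named, with each barrier counted from the minimum at the reactant end of the path.

Where does H7 stand near the start of the stretch? Keep your eye on its two distances, to C7 and to N9: at 16% of the stretch of the path in which the bonds change the electronic energy at B3LYP-D3(BJ)/def2-SVP in the gas phase is 73.1 kcal/mol above the minimum at the reactant end of the path, with N9-H7 at 1.50 Å (bond order 0.16), C7-H7 at 1.19 Å (0.78).

How high is the top? For the summit the calculation gives a barrier in electronic energy above the minimum at the reactant end of the path at B3LYP-D3(BJ)/def2-SVP in the gas phase that comes to 82.5 kcal/mol. On the same geometries, the second method yields a barrier in electronic energy above the minimum at the reactant end of the path at ωB97M-V/def2-TZVP//B3LYP-D3(BJ)/def2-SVP in the gas phase that comes to 80.2 kcal/mol. As for the height, the blind forecast of 78.0 kcal/mol for the barrier in electronic energy above the minimum at the reactant end of the path at B3LYP-D3(BJ)/def2-SVP in the gas phase came out 4.5 kcal/mol too low.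

And where on the path is that summit? The transition state comes at 44% of the stretch of the path in which the bonds change. On its position: the blind forecast that the transition state would be late does not hold: judged by how far the bond changes have come, the transition state is central.

Do the two bonds to H7 change one after the other? Here you can look at the midpoint of each change. C7-H7 is half changed at 46% of the stretch of the path in which the bonds change, and N9-H7 is half changed at 49% of that stretch. Regarding the sequence, the blind forecast that C7-H7 would change before N9-H7 along the path stays open: the calculation does not settle it.

Is there any second act hidden in the path? The forecast that the path would run in one stage holds: the path runs in one stage.

Finally go to the product end and look once again at the same two distances around H7: at 97% of the stretch of the path in which the bonds change the electronic energy at B3LYP-D3(BJ)/def2-SVP in the gas phase is 62.9 kcal/mol above the minimum at the reactant end of the path, with N9-H7 at 1.07 Å (bond order 0.81), C7-H7 at 1.62 Å (0.10).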